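The forecaster saw only the drawn structures, the list of bonds that change, and the method to be used; it saw no energy, no length and no bond order. The reaction as drawn is `N#CC[N:4]=[N+:2]=[N-:7].C=CC[CH:6]=[CH2:9]>>C=CC[C@@H:6]1[N:7]=[N:2][N:4](CC#N)[CH2:9]1`, and partner A is `N#CC[N:4]=[N+:2]=[N-:7]`, which bears N2, N4 and N7, and partner B is `C=CC[CH:6]=[CH2:9]`, which bears C6 and C9. Two bonds form, N4-C9 and N7-C6, and the product holds a ring of five atoms. In partner B a saturated carbon separates the second double bond from C6. In partner A a methylene group stands between the cyano group and N4.

How high should the climb be? The forecaster reasoned that the cyano group could only pull through the saturated carbon and would make the azide a slightly better taker of electrons. It thought that this would help a little with an alkene bearing only an alkyl group. The forecaster argued that additions of this kind to a plain alkene should be slow, and that bending the linear azide should cost a good deal. From this it guessed its barrier.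

Which distances would the saddle point show? The forecaster thought that the terminal methylene C9 would be the open end with the greater share of the alkene's frontier orbital. It reasoned that C6, bearing the allyl group, would take on some positive character. The forecaster concluded that N4-C9 should be the shorter of the two contacts and that N7-C6 should be the longer.

Where on the path would the saddle point lie? The forecaster pictured an azide only partly bent and an alkene only partly pyramidal, and it expected contacts longer than single bonds yet inside contact range. It concluded that the transition state would be central.

Now the geometry. The optimised saddle point, where the reacting atoms form a ring of five atoms, has an N4-C9 distance of 2.18 Å at the transition state. On that contact, the forecast of 2.20 Å for N4-C9 was 0.02 Å too long, which counts as a hit. The other contact appears with an N7-C6 distance of 2.17 Å. The forecast of 2.32 Å for N7-C6 was 0.15 Å too long, which counts as a hit.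

The energy comes next, and a convention is needed: what follows is electronic energy at ωB97M-V/def2-TZVP on geometries from B3LYP-D3(BJ)/def2-SVP in the gas phase wherever nothing else is named, with each barrier counted from the separated molecules. Reaching the saddle point costs a 17.7 kcal/mol barrier in electronic energy above the separated molecules at ωB97M-V/def2-TZVP//B3LYP-D3(BJ)/def2-SVP in the gas phase. The blind forecast of 20.0 kcal/mol for the barrier in electronic energy above the separated molecules at ωB97M-V/def2-TZVP//B3LYP-D3(BJ)/def2-SVP in the gas phase was 2.3 kcal/mol too high.

What remains is the place of the saddle point on the path. For this, bond orders are Wiberg bond orders in the IAO basis and charges are IAO charges, at B3LYP-D3(BJ)/def2-SVP. In the calculation, N4-C9 has made 32% of its change in bond order at the transition state, and N7-C6 has made 34% of its change in bond order. As to position, the blind forecast that the transition state would be central does not hold: the transition state is early.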